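`N1(CCC(CC1)[N:8](CCC[CH2:6][Br:9])CC1(COC1)C)c1c(-c2onc(C)n2)cc2cc(CC)ccc2n1`

The forecaster's first thought on seeing the structures would be of one chain, with N8 at one end and C6 and Br9 at the other. I write the step out: `N1(CCC(CC1)[N:8](CCC[CH2:6][Br:9])CC1(COC1)C)c1c(-c2onc(C)n2)cc2cc(CC)ccc2n1>>CC1(COC1)C[N+:8]1(C2CCN(CC2)c2nc3c(cc2-c2onc(n2)C)cc(cc3)CC)[CH2:6]CCC1.[Br-:9]`. What happens here is a displacement of bromide by an amine of the same chain, which closes a ring. I read two changes off the drawing: N8-C6 forms and C6-Br9 breaks. I want two answers now: how high, and how long each of these bonds is at the saddle point.

The forecaster reasoned that a neutral molecule would give a separated cation and anion here. That separation should be costly in the gas phase. The forecaster thought the nitrogen a fairly good nucleophile. It reasoned that the groups next to the nitrogen would hinder the attack. The tether should force N8, C6 and the bromine out of a straight line, and the forecaster thought a five-membered closure would tolerate that well. The forecaster expected bromide to stay close to the ammonium centre, and it reasoned that this would partly offset the charge separation. It thought the quinoline framework could give the departing bromide some stabilisation. The forecaster concluded that these opposing pulls would give a single barrier estimate.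

The forecaster reasoned that poor support for the charges in the gas phase would make the transition state late. It expected C6-Br9 to be stretched well beyond its normal length. The forecaster expected N8-C6 to be fairly advanced, and it thought that bond would remain longer than in the product.

I commit to that and move on to the calculation.

The source of the geometries and energies is OrbMol v2 (a neural network potential). Gas-phase electronic energy is meant, measured from the path's first minimum.

How high, then? The computation gives a barrier of 25.4 kcal/mol. The blind forecast of 27.0 kcal/mol for the barrier ended up 1.6 kcal/mol too high. The path began from one initial conformer.

Now the two ends of the step side by side. Next comes a reaction energy of -0.2 kcal/mol from one end of the path to the other, where the products remain together as an ion pair.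

Now the bonds. Wiberg bond orders were taken from GFN2-xTB. I take the bond that forms. In the product I find an N8-C6 length of 1.52 Å at the end of the path. The saddle point carries N8-C6 with a bond order of 0.34 in the transition state, and its geometry has N8-C6 of length 2.01 Å at the saddle point. The guess of 2.05 Å for N8-C6 ended up 0.04 Å too long.

I turn to the bond that breaks. In the reactant I read C6-Br9 at 1.95 Å at the path's start. The saddle point carries C6-Br9 with a bond order of 0.54 in the transition structure, and the computed structure has C6-Br9 at 2.51 Å at the saddle point. The forecast of 2.60 Å for C6-Br9 proved 0.09 Å too long. The potential was fitted to ωB97M-V in def2-TZVPD.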